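On seeing `C[N-:2][N+:5]#[C:7]C(F)(F)F.C[C:8](C)=[CH:3][N+](=O)[O-]>>C[N:2]1[N:5]=[C:7](C(F)(F)F)[C@@H:3]([N+](=O)[O-])[C:8]1(C)C`, the forecaster thought that the two molecules should suit each other well. As drawn, from left to right, this step is a 1,3-dipolar cycloaddition of a nitrile imine to an alkene. Partner A is `C[N-:2][N+:5]#[C:7]C(F)(F)F`, which bears N2, N5 and C7, and partner B is `C[C:8](C)=[CH:3][N+](=O)[O-]`, which bears C3 and C8.

Which atoms meet? On partner A, N2 carries a methyl group and C7 carries the trifluoromethyl group, with N5 standing between them. As drawn, N2 bears a formal negative charge, N5 bears a formal positive charge, and C7-N5 is a triple bond. On partner B, C3 carries the nitro group and a hydrogen, C8 carries two methyl groups, and the two carbons share a double bond. Two bonds form, C7-C3 and N2-C8, and a five-membered ring closes that holds N2, N5, C7, C3 and C8. In the same step C3-C8 drops to a single bond and C7-N5 drops to a double bond. The product keeps the nitro group on C3 and the trifluoromethyl group on C7.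

How high should the climb be? The forecaster reasoned that partner A would be a reactive dipole. It reasoned that the nitro group should give partner B a low-lying empty orbital, and that the electronic match should be good. Two costs were expected to work against this match. The two methyl groups on C8 would add a cost of their own, and the trifluoromethyl group should slightly dull the nucleophilicity of the dipole.

How close should the reacting atoms be at the transition state? The forecaster reasoned that C7 should get close to C3, a methine carbon with only the nitro group on it. It expected N2 to stay at a greater distance from C8, the carbon with two methyl groups. The forecaster pictured C7-C3 as the shorter of the two forming bonds, and N2-C8 as the one that would stay long.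

Where along the path should the transition state lie? The forecaster reasoned that the step should release a great deal of energy. It concluded that the transition state should come early, with both new bonds still long and the ring far from formed.

Now to the calculation. For everything that comes below, the level is ωB97M-V/def2-TZVP//B3LYP-D3(BJ)/def2-SVP in the gas phase, the energies are given in electronic energy and a barrier is counted from the separated molecules, unless something else is named.

What energy separates the two sides of the step? The calculation has a reaction energy of -72.0 kcal/mol in electronic energy between the separate, relaxed molecules of the two sides at ωB97M-V/def2-TZVP//B3LYP-D3(BJ)/def2-SVP in the gas phase.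

And how high is the climb between them? Keeping the structures of the saddle point and of the minima on both sides as B3LYP-D3(BJ)/def2-SVP gave them, the barrier in electronic energy above the separated molecules in the gas phase is 6.1 kcal/mol at B3LYP-D3(BJ)/def2-TZVP, 4.1 kcal/mol at M06-2X/6-31G(d), 8.7 kcal/mol at ωB97X-D/def2-TZVP and 6.6 kcal/mol at ωB97M-V/def2-TZVP. The blind forecast of 12.0 kcal/mol for the barrier in electronic energy above the separated molecules at ωB97M-V/def2-TZVP//B3LYP-D3(BJ)/def2-SVP in the gas phase came out 5.4 kcal/mol too high.

What does each molecule pay to reach the shape it has at the top? The electronic distortion energy of partner A at B3LYP-D3(BJ)/def2-SVP in the gas phase, 11.5 kcal/mol, is larger than that of partner B, 5.2 kcal/mol. The meeting of the two brings an electronic interaction energy of -15.2 kcal/mol between the two distorted partners at the transition state at B3LYP-D3(BJ)/def2-SVP in the gas phase.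

How long are the forming bonds? The optimised structures have C7-C3 at 1.50 Å at the product end of the path and C7-C3 at 2.30 Å at the transition state. The forecast of 2.15 Å for C7-C3 came out 0.15 Å too short, which counts as a hit. The same two structures have N2-C8 at 1.49 Å at the product end of the path and N2-C8 at 2.41 Å at the transition state. The forecast of 2.55 Å for N2-C8 came out 0.14 Å too long, which counts as a hit.

How much charge has moved, and how far have the bonds come? The charges are IAO charges and the bond orders are of Wiberg's kind, in the IAO basis, at B3LYP-D3(BJ)/def2-SVP. Partner A has given up 0.04 e of charge at the transition state, and partner B has taken up 0.04 e of charge at the transition state. The new contacts show a C7-C3 bond order of 0.23 at the transition state and an N2-C8 bond order of 0.20. Among the bonds that the partners bring along there are a C7-N5 bond order of 2.02, a C3-C8 bond order of 1.55 and an N2-N5 bond order of 1.51. C7-C3 and N2-C8 are about equally far along at the transition state. The path has a single stage. The two forming bonds have made 22% of their change in bond order on average at the transition state. The blind forecast that the transition state would be early holds: the saddle point is early.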